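Let us read the starting molecule `C[C:6](C)([CH:5]=O)[CH2:1][O:7]N` atom by atom. C6 is a quaternary carbon: it carries two methyl groups, the aldehyde carbon C5 and the methylene carbon C1. C1 in turn is bonded to O7, and O7 carries an amino group. So the aldehyde group sits directly on C6 and the oxygen one atom further away, on different branches.

What do the products ask of this skeleton? Look at `C[C:6](C)=[CH2:1]` and `N[O:7][CH:5]=O`. The alkene keeps C6, C1 and the two methyl groups. The other fragment holds O7, still bonded to its nitrogen, now attached to the aldehyde carbon. Take the bonds one at a time. C6-C5 breaks. C1-O7 breaks. C5-O7 forms. C6-C1 rises to a double bond. You see that the formyl group changes its partner, from carbon to oxygen, and the molecule falls into two.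

Which atoms take part? C6, C5, O7 and C1, and at the saddle point these reacting atoms form a ring of four atoms.

Now the questions that the drawing leaves open. How high is the barrier of such a step? And how does the number depend on the level at which you ask for it? You need a convention for the energies, and it is this one: the level is B3LYP-D3(BJ)/def2-SVP in the gas phase and the energies are given in electronic energy, unless something else is named; a barrier is counted from the minimum at the reactant end of the path. The saddle point and the minima on both sides of it were optimised there, and every other level is a single point on those structures.

How high, then, is the barrier? In the calculation, keeping the structures of the saddle point and of the minima on both sides as B3LYP-D3(BJ)/def2-SVP gave them, the barrier in electronic energy above the minimum at the reactant end of the path in the gas phase is 54.6 kcal/mol at B3LYP-D3(BJ)/def2-SVP, 54.5 kcal/mol at B3LYP/def2-SVP, 60.2 kcal/mol at M06-2X/def2-TZVP and 58.5 kcal/mol at ωB97M-V/def2-TZVP.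

You will also want to know where the path ends. For the geometry's own level the result is a reaction energy of -0.5 kcal/mol in electronic energy between the minima at the two ends of the path at B3LYP-D3(BJ)/def2-SVP in the gas phase. Dropping the dispersion term leaves a reaction energy of -2.5 kcal/mol in electronic energy between the minima at the two ends of the path at B3LYP/def2-SVP//B3LYP-D3(BJ)/def2-SVP in the gas phase. Next in the row stands a reaction energy of 0.2 kcal/mol in electronic energy between the minima at the two ends of the path at M06-2X/def2-TZVP//B3LYP-D3(BJ)/def2-SVP in the gas phase. The remaining level yields a reaction energy of 0.1 kcal/mol in electronic energy between the minima at the two ends of the path at ωB97M-V/def2-TZVP//B3LYP-D3(BJ)/def2-SVP in the gas phase.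

Now the shifts of the barrier, in the same order of levels. What does the dispersion term do? Here, at B3LYP-D3(BJ)/def2-SVP, in electronic energy, the D3(BJ) dispersion term moves the barrier, counted from the minimum at the reactant end of the path, by 0.1 kcal/mol, which counts as about the same. Then the next level: set against B3LYP-D3(BJ)/def2-SVP, M06-2X/def2-TZVP//B3LYP-D3(BJ)/def2-SVP raises the barrier, counted from the minimum at the reactant end of the path, by 5.6 kcal/mol, both in electronic energy in the gas phase. And for the remaining one, set against B3LYP-D3(BJ)/def2-SVP, ωB97M-V/def2-TZVP//B3LYP-D3(BJ)/def2-SVP raises the barrier, counted from the minimum at the reactant end of the path, by 3.9 kcal/mol, both in electronic energy in the gas phase.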